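As drawn, `O=[C:9]1[NH:6][CH:8]1O` is a ring of three atoms: C9 carries an exocyclic carbonyl oxygen, N6 carries the hydrogen H6, and C8 carries a hydroxyl group and a hydrogen. Its partner `[O:2]=[C:5](O)O` has a central carbon C5 bonded to two hydroxyl groups and doubly bonded to O2. The product `O=C=NC(O)C(O)(O)O` is an open chain. Comparing the two sides of `O[C:5](O)=[O:2].O=[C:9]1[NH:6][CH:8]1O>>O=[C:9]=[N:6][CH:8](O)[C:5](O)(O)[OH:2]` gives the list of changes. C5-C8 forms and O2-H6 forms. C8-C9 breaks and N6-H6 breaks. N6-C9 rises to a double bond, so that nitrogen ends between C8 and a cumulated carbon, and C5-O2 drops to a single bond, so that C5 ends with three hydroxyl groups. The reacting atoms form a ring of six atoms at the transition state.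

What would one expect from these structures alone? The forecaster reasoned that the joining of the two carbons should be the hard part, since to the forecaster neither carbon looked like a nucleophile. It therefore expected a very high barrier. The forecaster argued that this difficult bond should develop late and that the product side should gain no strong stabilisation, so the transition state was expected to be late. The forecaster pictured two stages through one transition state: the ring bond would open while the carbons came together, and the hydrogen would move only once nitrogen had taken on its new character. Within that transfer, the forecaster thought that the stretching of the bond from nitrogen to hydrogen would have to precede the completion of the bond from oxygen to hydrogen.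

Two conventions are needed for what follows: bond orders are Wiberg bond orders in the IAO basis, and the level is B3LYP-D3(BJ)/def2-SVP in the gas phase and the energies are given in electronic energy, unless something else is named; a barrier is counted from the complex of the two partners.

The place to look near the top of the profile is the three-membered ring and the gap between the two carbons: at 25% of the stretch of the path in which the bonds change the electronic energy at B3LYP-D3(BJ)/def2-SVP in the gas phase is 41.2 kcal/mol above the complex of the two partners, with C5-C8 at 2.50 Å (bond order 0.16), O2-H6 at 1.78 Å (0.09), C8-C9 at 2.01 Å (0.41), N6-H6 at 1.05 Å (0.76). The summit lies close by, for the transition state comes at 28% of the stretch of the path in which the bonds change. On the location of the saddle point, the blind forecast that the transition state would be late does not hold: judged by how far the bond changes have come, the transition state is early. The optimised structures yield a barrier of 41.6 kcal/mol in electronic energy above the complex of the two partners at B3LYP-D3(BJ)/def2-SVP in the gas phase. Single points on the same geometries give a barrier of 47.0 kcal/mol in electronic energy above the complex of the two partners at ωB97M-V/def2-TZVP//B3LYP-D3(BJ)/def2-SVP in the gas phase. The blind forecast of 55.0 kcal/mol for the barrier in electronic energy above the complex of the two partners at B3LYP-D3(BJ)/def2-SVP in the gas phase was 13.4 kcal/mol too high.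

How are the four drawn changes distributed over the path? In the calculation, C8-C9 reaches half of its change at 21% of the stretch of the path in which the bonds change, and C5-C8 reaches half of its change at 51% of that stretch. As for the two carbon-carbon bonds, along the path C8-C9 changes before C5-C8. The hydrogen comes next: N6-H6 reaches half of its change at 62% of the stretch of the path in which the bonds change, and O2-H6 reaches half of its change at 62% of that stretch. For the two bonds to H6, the blind forecast that N6-H6 would change before O2-H6 along the path does not hold: along the path O2-H6 and N6-H6 change together. Regarding the overall form of the path, the forecast that the path would run in two stages does not hold: along the path the bonds change in one stage.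

What remains is the product end, where the positions of H6 and of C8 relative to their old and new neighbours are the things to inspect: at 100% of the stretch of the path in which the bonds change the electronic energy at B3LYP-D3(BJ)/def2-SVP in the gas phase is 16.4 kcal/mol below the complex of the two partners, with C5-C8 at 1.60 Å (bond order 0.88), O2-H6 at 0.98 Å (0.77), C8-C9 at 2.38 Å (0.02), N6-H6 at 1.78 Å (0.09).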